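Question: what becomes of the barrier of each of two ring reactions on the way from electronic energy to free energy, and what do the two show when they are set side by side?

Answer. The first reaction is `C[c:3]1o[c:5](O)[cH:10][c:8]1O>>C[C:3]12O[C:5]1(O)[CH:10]=[C:8]2O`, and the second reaction is `C=[C:7]1[C:1](=O)[NH:6][C:12]1=C>>C=[C:7]=[C:1]=O.C=[C:12]=[NH:6]`.

Start with the first reaction. What goes in is one molecule, `C[c:3]1o[c:5](O)[cH:10][c:8]1O`. It is a furan: a ring of five atoms, four carbons and one oxygen. The ring carbons C3 and C5 flank the ring oxygen. C3 bears a methyl group and C5 a hydroxyl group. C10 bears the only ring hydrogen and stands between C5 and C8. C8 bears a second hydroxyl group and is joined back to C3. Which bonds change? The bond C5-C3 forms: it joins the two carbons next to the oxygen directly. No bond of the ring breaks. The other three changes are changes of bond order. C5-C10 drops to a single bond, C3-C8 drops to a single bond, and C8-C10 rises to a double bond. The product is `C[C:3]12O[C:5]1(O)[CH:10]=[C:8]2O`. What is there at the end that was not there at the start? Two small rings that share an edge. One is a ring of three atoms, made of the oxygen and its two carbon neighbours; the other is a ring of four carbons that holds the one remaining double bond. The shared edge is C5-C3, the new bond. The methyl group and both hydroxyl groups remain where they were, and the molecule stays in one piece. How high is the climb to the saddle point of this ring closure?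

Each barrier is counted from the minimum at the reactant end of the path; all stand at ωB97M-V/def2-TZVP on geometries from B3LYP-D3(BJ)/def2-SVP in the gas phase. The frequencies at B3LYP-D3(BJ)/def2-SVP give the zero-point and thermal terms; the temperature is 298.15 K. The barrier of the first reaction, kind by kind, in kcal/mol: 77.3 (electronic energy), 75.4 (with zero-point energy), 74.9 (enthalpy), 76.2 (free energy, harmonic, 1 atm), 76.1 (free energy, low modes after Grimme, 1 M).

Now the second reaction. Again one molecule goes in, `C=[C:7]1[C:1](=O)[NH:6][C:12]1=C`. Its ring has four atoms, three carbons and one nitrogen. N6 bears a hydrogen and stands between C1 and C12. C1 is the carbonyl carbon; the ring is a cyclic amide. C7 and C12 each bear a methylene group through a double bond outside the ring, and they are joined to each other. Which bonds change? Two ring bonds are cut: C12-C7 breaks and N6-C1 breaks. They are opposite sides of the ring. The two ring bonds that stay change their order: C1-C7 rises to a double bond and N6-C12 rises to a double bond. No bond forms. The ring is gone at the end, and two open chains stand in its place, `C=[C:7]=[C:1]=O` and `C=[C:12]=[NH:6]`. The one chain runs from a methylene group through C7 and C1 to the oxygen, with double bonds throughout. The other chain runs from a methylene group through C12 to N6, again with double bonds throughout, and N6 keeps its hydrogen.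

The second reaction's barrier in kcal/mol: electronic energy 80.5; with zero-point energy 76.7; enthalpy 77.3; free energy (harmonic, 1 atm) 75.8; free energy (low modes after Grimme, 1 M) 75.9.

Now the two side by side. The second reaction's one reactant molecule ends as two molecules, the first reaction's stays one; in neither is a hydrogen among the atoms whose bonds form or break. The drawings show other likenesses. Each reaction starts from one ring molecule with one heteroatom in the ring, each has four labelled atoms, and in each four bonds between them change. The drawings show differences too. The first reaction makes a bond and breaks none, and it ends with two rings where there was one; the second reaction breaks two bonds and makes none, and it ends with open chains. The first molecule holds oxygen beside carbon and hydrogen, the second holds nitrogen too. The hydroxyl and methyl groups of the first have no counterpart in the second, whose ring bears a carbonyl group and two methylene groups.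

What does zero-point energy do to each barrier? In the calculation, adding zero-point energy moves the second reaction's barrier by -3.8 kcal/mol and the first reaction's by -1.9 kcal/mol: the second reaction's step is the lower by 1.9 kcal/mol. Which of the steps from one kind of energy to the next has the greatest effect? Computed step by step, in both reactions the step that moves the barrier most is zero-point energy: -1.9 kcal/mol in the first, -3.8 kcal/mol in the second. Where do these two zero-point steps stand among other computed reactions of their kinds? For the ring closure, -1.9 kcal/mol is the first reaction's zero-point step; the 5,426 computed reactions in which one molecule stays one have a median of -2.2 kcal/mol, with the first tenth at -3.9 kcal/mol and the last at -0.9 kcal/mol: it lies between the two tenths. For the ring cleavage, the second reaction's zero-point step, -3.8 kcal/mol, lies between the first and the last tenth of the 1,593 computed reactions in which one molecule ends as more: median -4.2 kcal/mol, first and last tenth -6.1 kcal/mol and -2.3 kcal/mol. The final kind of energy comes with another standard state. From 1 atm to 1 M neither free-energy barrier moves: in each reaction one species becomes one saddle point. Which barrier stands above the other at the two ends of the walk? At the two ends, the second reaction's barrier is the higher by 3.2 kcal/mol in electronic energy and the lower by 0.2 kcal/mol in free energy (low modes after Grimme, 1 M): the two have changed places. How common is this order of the zero-point steps in pairs of this kind? Here the zero-point step is the lower for the reaction whose molecule ends as more, as in 66 of 100 pairs of this kind.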